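`Cl[C:8](=[CH2:3])/[CH:9]=[CH:1]/COC/[CH:2]=[CH:6]/Cl`

Two bonds have to be made, C1-C2 and C3-C6, and none has to be broken outright; the step is drawn as `Cl[C:8](=[CH2:3])/[CH:9]=[CH:1]/COC/[CH:2]=[CH:6]/Cl>>Cl[C:8]1=[CH:9][C@@H:1]2COC[C@H:2]2[C@H:6](Cl)[CH2:3]1`. As drawn, from left to right, this step is an intramolecular Diels-Alder reaction.

Trust nothing until the drawing has been read atom by atom. In the reactant, C3 is a terminal methylene carbon, double-bonded to C8, and C8 carries a chlorine. C8 is joined by a single bond to C9, and C9 is double-bonded to C1. Elsewhere in the chain, C2 is double-bonded to C6, and C6 carries the other chlorine. C1 and C2 are tied to each other through three atoms: a methylene group, an oxygen and a methylene group.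

The bonds already present do not stay as drawn either: C3-C8 drops to a single bond, C9-C1 drops to a single bond, C6-C2 drops to a single bond, and C8-C9 rises to a double bond. The drawn product holds a six-membered carbon ring fused to a five-membered ring that contains the oxygen. C8 keeps its chlorine, and C6 keeps its chlorine.

So much for the drawing. It gives no distance and no energy, and those have to come from the calculation. Every number below rests on two conventions. Energies are given in electronic energy at B3LYP-D3(BJ)/def2-SVP in the gas phase and a barrier is counted from the minimum at the reactant end of the path, unless something else is named. Bond orders are Wiberg bond orders in the IAO basis and charges are IAO charges.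

Take the carbon pairs that must be joined. How far apart do C3 and C6 stand, and C1 and C2, and at what energy? 5% of the way along the stretch of the path in which the bonds change, the electronic energy at B3LYP-D3(BJ)/def2-SVP in the gas phase lies 13.4 kcal/mol above the minimum at the reactant end of the path; C3-C6 measures 2.79 Å (bond order 0.05), C1-C2 measures 2.56 Å (0.06).

Where does the transition state lie? The transition state comes at 45% of the stretch of the path in which the bonds change. The path has a single stage.

How high is that transition state? The calculation gives a 23.0 kcal/mol barrier in electronic energy above the minimum at the reactant end of the path at B3LYP-D3(BJ)/def2-SVP in the gas phase. Beside it stands a 28.3 kcal/mol barrier in electronic energy above the minimum at the reactant end of the path at ωB97M-V/def2-TZVP//B3LYP-D3(BJ)/def2-SVP in the gas phase.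

How much of their change in bond order have C1-C2 and C3-C6 made at that saddle point? At the transition state the two forming bonds stand, on average, at 35% of their change in bond order; under 40% counts as early and over 60% as late, so it is early; the per cent of the stretch measures something else, the place on the way.

Back to C3-C6 and C1-C2: what lengths and bond orders do they reach on the way down? 97% of the way along the stretch of the path in which the bonds change, the electronic energy at B3LYP-D3(BJ)/def2-SVP in the gas phase lies 18.6 kcal/mol below the minimum at the reactant end of the path; C3-C6 measures 1.72 Å (bond order 0.93), C1-C2 measures 1.65 Å (0.90). At 97% of that stretch the path is not yet at its end: the energy there lies 20.0 kcal/mol above the minimum at the product end of the path. The step as a whole carries a reaction energy that comes to -38.6 kcal/mol in electronic energy between the minima at the two ends of the path at B3LYP-D3(BJ)/def2-SVP in the gas phase.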